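`C[C:8](C)=[CH:2][CH2:4][O:9][S@@:1](=O)CC#N`

The question: what does exchanging the cyanomethyl group on S1 for an isobutyl group do to the barrier and the transition state of the shift of the carbon chain from O9 to S1?

Both reactions share the same reacting frame: a chain with two methyl groups on C8, the double bond C8-C2 and the methylene carbon C4, tied through O9 to S1, which also bears a second oxygen. The cyanomethyl member runs as `C[C:8](C)=[CH:2][CH2:4][O:9][S@@:1](=O)CC#N>>C[C:8](C)([CH:2]=[CH2:4])[S:1](=O)(CC#N)=[O:9]`, and the isobutyl member starts from `C[C:8](C)=[CH:2][CH2:4][O:9][S@:1](=O)CC(C)C`. In both, C8-S1 forms and C4-O9 breaks in the same step, while C8-C2 drops to a single bond, and C2-C4 and O9-S1 each rise to a double bond. At the transition state, S1, O9, C4, C2 and C8 form a ring of five atoms.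

The one change sits on S1, an atom that gains a bond: the group there is cyanomethyl in one member and isobutyl in the other. How high is the barrier in each member? How far has each bond come at the transition state? Where does each reaction end?

Energies are given in electronic energy at ωB97M-V/def2-TZVP//B3LYP-D3(BJ)/def2-SVP in the gas phase and a barrier is counted from the reactant at its lowest located minimum, unless something else is named. On the barrier, going from the cyanomethyl member to the isobutyl member raises the barrier in electronic energy above the reactant at its lowest located minimum at ωB97M-V/def2-TZVP//B3LYP-D3(BJ)/def2-SVP in the gas phase by 2.8 kcal/mol, from 32.5 kcal/mol to 35.3 kcal/mol.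

Now the transition states. Bond orders are Wiberg bond orders in the IAO basis and charges are IAO charges, at B3LYP-D3(BJ)/def2-SVP. The transition state is central in both members. The group stands on S1. The next bond to ask about is C8-S1, and then its partner C4-O9. In the calculation, at the transition state of the cyanomethyl member, C4-O9 is further along than C8-S1, and at the transition state of the isobutyl member, C8-S1 is less advanced than C4-O9. Set side by side, the two members are about the same in the share of its change in bond order that C8-S1 has made, the share of its change in bond order that C4-O9 has made, the charge on C8, the charge on O9 and the charge on S1, all at the transition state.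

What charge stands on C4, the atom that parts from O9? The calculation places -0.11 e on C4 at the transition state of the cyanomethyl member and -0.13 e on C4 at the transition state of the isobutyl member.

At the end of the step, the reaction energy in electronic energy between the reactant and the product, each at its lowest located minimum at ωB97M-V/def2-TZVP//B3LYP-D3(BJ)/def2-SVP in the gas phase for the isobutyl member, -10.1 kcal/mol, is lower than that for the cyanomethyl member, -7.3 kcal/mol.

For the level used for the geometries, the barrier in electronic energy above the reactant at its lowest located minimum at B3LYP-D3(BJ)/def2-SVP in the gas phase for the cyanomethyl member, 31.7 kcal/mol, and that for the isobutyl member, 32.2 kcal/mol, are about the same.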